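`C[C:2]#[N+:3][CH2-:4].C[C:7](C(F)(F)F)=[CH2:5]>>C[C:2]1=[N:3][CH2:4][C@@:7](C)(C(F)(F)F)[CH2:5]1`

`C[C:2]#[N+:3][CH2-:4].C[C:7](C1CC1)=[CH2:5]>>C[C:2]1=[N:3][CH2:4][C@@:7](C)(C2CC2)[CH2:5]1`

As drawn, from left to right, either reaction is a 1,3-dipolar cycloaddition of a nitrile ylide to an alkene.

The single change between the two structures is the group on C7 of the alkene: the trifluoromethyl member carries a trifluoromethyl group there, the cyclopropyl member a cyclopropyl group. The rest of both drawings is identical. In the nitrile ylide, C2 bears a methyl group and is triply bonded to N3, which carries the formal positive charge; N3 is also bonded to the methylene carbon C4, which carries the formal negative charge. The alkene has a double bond between its methylene carbon C5 and C7, and C7 bears a methyl group beside the varied group. In both reactions two bonds form, C2-C5 and C4-C7, and none breaks. C5-C7 drops to a single bond, and the carbon-nitrogen triple bond of the ylide becomes a double bond. The varied group stands directly on C7, an atom of the new bond C4-C7. Each product holds a five-membered ring. The ring atoms are C2, N3, C4, C7 and C5, and the formal charges are gone. In each product C7 has four carbon neighbours: C4, C5, the methyl carbon and the varied group.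

At 1.0 kcal/mol or less a gap counts as too close to call; a barrier means, for both members, the height above the separated molecules; each structure is the one optimised at B3LYP-D3(BJ)/def2-SVP, whatever the level of its energy; the barriers are told in electronic energy, in the gas phase.

The barriers at M06-2X/def2-TZVP are 3.3 kcal/mol for the trifluoromethyl member and 9.5 kcal/mol for the cyclopropyl member; the trifluoromethyl member's is the lower by 6.2 kcal/mol.

At ωB97M-V/def2-TZVP, the trifluoromethyl member has a barrier of 3.4 kcal/mol and the cyclopropyl member one of 9.2 kcal/mol; the gap is 5.8 kcal/mol, and the lower barrier is the trifluoromethyl member's.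

The barriers move by +0.1 kcal/mol for the trifluoromethyl member and by -0.3 kcal/mol for the cyclopropyl member between M06-2X/def2-TZVP and ωB97M-V/def2-TZVP; the gap between the two, counted as the cyclopropyl member's barrier less the trifluoromethyl member's, changes from +6.2 kcal/mol to +5.8 kcal/mol, by 0.4 kcal/mol.

Across 72 counted pairs of 93 reactions in this class, a gap moves by 0.2 kcal/mol in the median where a barrier moves by 0.3 kcal/mol (sizes alone), and by 0.4 kcal/mol or less in eight pairs of ten; among the 62 pairs with a called gap at M06-2X/def2-TZVP the order is the same at ωB97M-V/def2-TZVP for 59, the other way round for none and too close to call for 3; the count holds this pair too.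

Where a further pair of the class comes in, what the gap is at M06-2X/def2-TZVP serves as the estimate at ωB97M-V/def2-TZVP, and 0.4 kcal/mol is what eight of ten keep within; a barrier by itself moves by 0.3 kcal/mol in the median, more than a gap (0.2 kcal/mol) but less than twice as far; how true either level is lies outside these numbers.

This pair's gap moves by 0.4 kcal/mol, within the 0.4 kcal/mol that eight of ten keep; and the order stands: the lower barrier is the trifluoromethyl member's at M06-2X/def2-TZVP and at ωB97M-V/def2-TZVP.

How often such an estimate holds was counted on some computed cases of the class; for further cases it may hold less often.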